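`CC[C:1]1([C:5](C)=O)[CH:7]=[CH:9][CH:4]=[CH:8]1`

On the ring carbon C1 of the reactant sit an ethyl group and an acetyl group, whose carbonyl carbon is C5. Besides its ring neighbour C1, C5 bears a methyl group and a doubly bonded oxygen. The other two neighbours that matter are C7 and C8, the ring carbons on either side of C1, each with one hydrogen. C7 is double-bonded to C9, and C8 is double-bonded to C4.

The step as drawn is `CC[C:1]1([C:5](C)=O)[CH:7]=[CH:9][CH:4]=[CH:8]1>>CC[C:1]1=[CH:8][CH:4]=[CH:9][C@@H:7]1[C:5](C)=O`. C5-C1 breaks and C5-C7 forms, so the acetyl group moves from C1 to C7. Around the ring, C1-C8 and C9-C4 rise to a double bond, and C7-C9 and C4-C8 drop to a single bond.

The step drawn here, read from left to right, is a [1,5]-sigmatropic shift of an acyl group around a cyclopentadiene ring.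

From the structures one would expect a single bridging transition state with C5 partly bonded to both C1 and C7. The forecaster reasoned that the path would have one transition state and no intermediate, so it would run in one stage. The forecaster reasoned that the two bonds would change essentially in step, since C5 would be bonded to both ends at the saddle point. The forecaster judged the transition state central, since a product a little more stable than the reactant should place it close to the midpoint. The forecaster reasoned that the empty orbital of the carbonyl carbon would stabilise the bridged arrangement, and it expected the cost to stay below that of an ethyl group making the same trip.

Unless the sentence names something else, read every energy as electronic energy at B3LYP-D3(BJ)/def2-SVP in the gas phase and every barrier as measured from the minimum at the reactant end of the path. Bond orders are Wiberg bond orders in the IAO basis. Take C5 and its two partners C1 and C7: the point at 1% of the stretch of the path in which the bonds change has an electronic energy at B3LYP-D3(BJ)/def2-SVP in the gas phase of 4.5 kcal/mol above the minimum at the reactant end of the path, with 2.27 Å for C5-C7 (bond order 0.08), 1.59 Å for C5-C1 (0.85).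

How many stages does the path have? The blind forecast that the path would run in one stage holds: the path has a single stage.

Where does the transition state lie? The transition state lies at 50% of the stretch of the path in which the bonds change. The blind forecast that the transition state would be central holds: the two forming and breaking bonds have made 49% of their change in bond order at the transition state, on average: by that measure (under 40% early, over 60% late) it is central; where it lies on the way, in per cent of the stretch, is another measure.

Do the two bonds change together or one after the other? C5-C7 has made half of its change by 53% of the stretch of the path in which the bonds change, and C5-C1 has made half of its change by 48% of that stretch. The blind forecast that the two bonds would change together along the path is left without a verdict here.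

How high is the transition state? The calculation gives a 21.7 kcal/mol barrier above the minimum at the reactant end of the path, in electronic energy at ωB97M-V/def2-TZVP//B3LYP-D3(BJ)/def2-SVP in the gas phase. Beside it stands a 19.1 kcal/mol barrier above the minimum at the reactant end of the path, in electronic energy at B3LYP-D3(BJ)/def2-SVP in the gas phase. The blind forecast of 23.0 kcal/mol for the barrier in electronic energy above the minimum at the reactant end of the path at B3LYP-D3(BJ)/def2-SVP in the gas phase lies 3.9 kcal/mol over the calculated value.

What remains is the far side of the transition state. Back to C5, C1 and C7: the point at 74% of the stretch of the path in which the bonds change has an electronic energy at B3LYP-D3(BJ)/def2-SVP in the gas phase of 9.3 kcal/mol above the minimum at the reactant end of the path, with 1.64 Å for C5-C7 (bond order 0.81), 2.14 Å for C5-C1 (0.13).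

From the point at 74% of that stretch the energy has 12.7 kcal/mol yet to fall to the minimum at the product end of the path. The step has a -3.4 kcal/mol reaction energy between the minima at the two ends of the path, in electronic energy at B3LYP-D3(BJ)/def2-SVP in the gas phase.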